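Look first at what is drawn, `CO[C@@H](C)C[CH2:1][OH:9]`. C1 is the carbon at the end of the chain. It carries the hydroxyl oxygen O9, the hydrogen H1 and a methylene group. Beyond that methylene sits a stereocentre with a methyl group and a methoxy group. O9 carries H9. On the product side you find the aldehyde `CO[C@@H](C)CC=O` and a molecule of hydrogen, `[H][H]`.

Which bonds must change? C1-H1 breaks and O9-H9 breaks. H1-H9 forms. C1-O9 rises to a double bond. The reacting atoms C1, O9, H9 and H1 form a ring of four atoms at the transition state.

What would you say with only these structures before you? A forecaster who saw no number tried it. The forecaster reasoned that overlap in such a small cyclic array should be poor. It reasoned that the new bond between the two hydrogens would pay back its share only once the two old bonds were going. The forecaster thought that the saturated chain and its remote methoxy group could do nothing for C1 or O9, and that an ordinary aldehyde would offer no special help at the product end. The barrier was expected to be the one usual for an uncatalysed loss of hydrogen from an alcohol. On timing, the forecaster's committed guess was that O9-H9 would change before H1-H9. The forecaster judged that the transition state should sit late, close to the products. It also expected all four atoms to trade their bonds in a single stage.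

Now walk the path from the reactant end. Two conventions come ahead of the numbers. For the energies, barriers are counted from the minimum at the reactant end of the path; unless something else is named they are given in electronic energy, in the gas phase, at B3LYP-D3(BJ)/def2-SVP. For the bonds, the bond orders are of Wiberg's kind, in the IAO basis.

Where do the two hydrogens stand near the start of the stretch? Keep your eye on the distance between H9 and H1 and on the two old bonds: at 9% of the stretch of the path in which the bonds change the electronic energy at B3LYP-D3(BJ)/def2-SVP in the gas phase is 62.1 kcal/mol above the minimum at the reactant end of the path, with H1-H9 at 1.36 Å (bond order 0.02), C1-H1 at 1.32 Å (0.82), O9-H9 at 1.08 Å (0.67).

Where on this stretch does the top lie? The transition state comes at 41% of the stretch of the path in which the bonds change. The summit corresponds to a barrier in electronic energy above the minimum at the reactant end of the path at B3LYP-D3(BJ)/def2-SVP in the gas phase that comes to 95.4 kcal/mol. A single point on the same geometry yields a barrier in electronic energy above the minimum at the reactant end of the path at ωB97M-V/def2-TZVP//B3LYP-D3(BJ)/def2-SVP in the gas phase that comes to 96.3 kcal/mol. As for the height, the blind forecast of 82.0 kcal/mol for the barrier in electronic energy above the minimum at the reactant end of the path at B3LYP-D3(BJ)/def2-SVP in the gas phase came out 13.4 kcal/mol too low.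

How far have the three bonds to hydrogen come at the top? At the transition state, O9-H9 is further along than H1-H9, and at the transition state, H1-H9 is less advanced than C1-H1. On the position of the saddle point, the blind forecast that the transition state would be late does not hold: judged by how far the bond changes have come, the transition state is central.

You can also ask each bond where it passes its own midpoint. O9-H9 reaches half of its change at 28% of the stretch of the path in which the bonds change. C1-H1 reaches half of its change at 35% of that stretch. H1-H9 reaches half of its change at 56% of that stretch. The sequence: the blind forecast that O9-H9 would change before H1-H9 along the path has the numbers leaning in its favour: they put O9-H9 ahead, though not by enough on every measure for a firm call.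

Do the changes come in separate bursts? The forecast that the path would run in one stage holds: along the path the bonds change in one stage.

Finally, go to the far end of the stretch and look at the hydrogen molecule and at its distances to C1 and O9: at 99% of the stretch of the path in which the bonds change the electronic energy at B3LYP-D3(BJ)/def2-SVP in the gas phase is 52.4 kcal/mol above the minimum at the reactant end of the path, with H1-H9 at 0.76 Å (bond order 0.87), C1-H1 at 1.95 Å (0.03), O9-H9 at 1.94 Å (0.00).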